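The bonds to make and break can be read off `COc1ccc([C:5]#[N+:6][CH2-:4])cc1.O=C[CH:8]=[CH2:3]>>COc1ccc([C:5]2=[N:6][CH2:4][C@H:8](C=O)[CH2:3]2)cc1`. As drawn, from left to right, this step is a 1,3-dipolar cycloaddition of a nitrile ylide to an alkene. Two bonds are new on the product side, C5-C3 and C4-C8, and each joins an end of one partner to an end of the other. No bond is gone altogether, and C3-C8 drops to a single bond. The nitrile ylide `[CH2-:4][N+:6]#[C:5]c1ccc(OC)cc1` is a chain of three atoms, C5, N6 and C4. C5 carries the para-methoxyphenyl group and is drawn with a triple bond to N6, which bears a formal positive charge. C4 is a methylene end with a formal negative charge. The alkene `[CH2:3]=[CH:8]C=O` is a three-carbon aldehyde. Its C3 is a methylene end with two hydrogens, while C8 bears one hydrogen and the aldehyde group. The product `COc1ccc([C:5]2=[N:6][CH2:4][C@H:8](C=O)[CH2:3]2)cc1` is one molecule with no formal charges, built on a five-membered ring that runs C5, N6, C4, C8, C3 and holds a single nitrogen. The link between C5 and N6 is drawn double there, which gives the ring its one double bond. C5 keeps its aryl group and has no hydrogen. C4 and C3 are ring methylene groups. C8 is a stereocentre: it bears the aldehyde group and one hydrogen, and the drawing gives it one defined configuration. All energies are electronic energies in the gas phase; reaction energies are differences between the separate, relaxed molecules of the two sides; the geometries come from B3LYP-D3(BJ)/def2-SVP and stay the same at both levels. The reaction energy of this step is -63.1 kcal/mol at B3LYP/def2-SVP, -70.1 kcal/mol at B3LYP-D3(BJ)/def2-SVP: the reaction energy shifts by -7.0 kcal/mol. Among the 262 steps counted for this class, the shift has its median at -7.4 kcal/mol; -9.0 kcal/mol to -6.1 kcal/mol holds eight of ten; this step is among those counted and lies inside that span. Given a further step of the class, the class's rule gives its reaction energy at B3LYP-D3(BJ)/def2-SVP as the one at B3LYP/def2-SVP less 7.4 kcal/mol, allowing 1.6 kcal/mol, that span's farthest reach from its median; that margin is on the change of level alone. Worked on this step, -63.1 kcal/mol less 7.4 kcal/mol makes -70.5 kcal/mol; at B3LYP-D3(BJ)/def2-SVP the calculation gives -70.1 kcal/mol, a gap of 0.4 kcal/mol, inside the margin.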